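Start with what the drawing shows. The reactant `C[CH2:8][CH:6](N)[CH:1]=O` is a four-carbon aldehyde. C1 is the aldehyde carbon and carries the carbonyl oxygen. Its neighbour C6 carries the amino group. Next along the chain comes C8, a methylene carbon that bears H8 and the terminal methyl group. The products are the enamine `C/[CH:8]=[CH:6]\N` and formaldehyde, `O=[CH2:1]`. To get from one side to the other, C6-C1 breaks, C8-H8 breaks, and C1-H8 forms, while C6-C8 rises to a double bond. H8 goes to the carbonyl carbon, so the reacting atoms C8, C6, C1 and H8 form a ring of four atoms at the transition state.

What would one expect from that picture alone? The forecaster reasoned that a four-membered array joining a hydrogen transfer to a carbon-carbon cleavage is awkward in shape and poorly suited electronically, so it expected a high barrier. It thought the amino group on C6 would ease the cleavage somewhat, and that the methyl group on C8 would help the developing double bond. On the two bonds to hydrogen, the forecaster argued that breaking should precede making, so that H8 would leave C8 before it binds to C1. The forecaster judged the step to be uphill, since a carbon-carbon single bond would be traded for a weaker pi bond, and it therefore expected a late transition state. It expected no intermediate and no plateau, so the path should run in one stage.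

Now to the computed path. Two conventions come before any number. On the energies, what follows is electronic energy at B3LYP-D3(BJ)/def2-SVP in the gas phase wherever nothing else is named, with each barrier counted from the minimum at the reactant end of the path. On the bonds, by bond order is meant the Wiberg bond order in the IAO basis.

The place to look at the reactant end is H8, which still belongs to C8 in the drawing, and the distance that separates it from C1: at 5% of the stretch of the path in which the bonds change the electronic energy at B3LYP-D3(BJ)/def2-SVP in the gas phase is 24.5 kcal/mol above the minimum at the reactant end of the path, with C1-H8 at 1.80 Å (bond order 0.06), C8-H8 at 1.12 Å (0.86), C6-C1 at 1.56 Å (0.93).

How high does the energy go from there? The top of the path stands as a barrier of 69.3 kcal/mol in electronic energy above the minimum at the reactant end of the path at B3LYP-D3(BJ)/def2-SVP in the gas phase. Single points on the same geometries yield a barrier of 71.2 kcal/mol in electronic energy above the minimum at the reactant end of the path at ωB97M-V/def2-TZVP//B3LYP-D3(BJ)/def2-SVP in the gas phase. As to the height, the blind forecast of 68.0 kcal/mol for the barrier in electronic energy above the minimum at the reactant end of the path at B3LYP-D3(BJ)/def2-SVP in the gas phase was 1.3 kcal/mol too low, which counts as a hit.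

Where on the path does that top lie? In the calculation, the transition state comes at 43% of the stretch of the path in which the bonds change. The blind forecast that the transition state would be late does not hold: judged by how far the bond changes have come, the transition state is central.

Beyond the top, the thing to check is where H8 now sits and what remains between C6 and the departing aldehyde carbon: at 74% of the stretch of the path in which the bonds change the electronic energy at B3LYP-D3(BJ)/def2-SVP in the gas phase is 51.3 kcal/mol above the minimum at the reactant end of the path, with C1-H8 at 1.12 Å (bond order 0.87), C8-H8 at 2.06 Å (0.02), C6-C1 at 1.98 Å (0.30).

Do the bonds change as one set or in turn? For the hydrogen and the carbon skeleton, along the path C1-H8 changes before C6-C1. Seen from the other bond to hydrogen, along the path C6-C1 lags behind C8-H8. That leaves the two bonds of H8 against each other: the blind forecast that C8-H8 would change before C1-H8 along the path stays open: the calculation does not settle it.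

And the overall form of the profile: the forecast that the path would run in one stage holds: the path runs in one stage.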